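`COC(=O)OC/[C:7]([CH2:3]OC(=O)OC)=[O+:1]/[O-:4]>>COC(=O)OC/[C:7](=[CH:3]\OC(=O)OC)[O:1][OH:4]`

`CCOC(=O)C/[C:7]([CH2:3]C(=O)OCC)=[O+:1]/[O-:4]>>CCOC(=O)C/[C:7](=[CH:3]\C(=O)OCC)[O:1][OH:4]`

As drawn, from left to right, either reaction is a 1,4-shift of a hydrogen from the syn alkyl group of a carbonyl oxide to its end oxygen.

The change between the two structures is the group carried by C3 and, likewise, by the other methylene on C7: a methoxycarbonyloxy group in the methoxycarbonyloxy member, an ethoxycarbonyl group in the ethoxycarbonyl member. The methoxycarbonyloxy group is attached to C3 through an oxygen atom, the ethoxycarbonyl group through its carbonyl carbon. Each reactant is a carbonyl oxide: C7 is double-bonded to O1, and O1 is bonded in turn to the end oxygen O4, with a formal positive charge on O1 and a formal negative charge on O4. C7 also carries two methylene carbons. One of them is C3, which holds two hydrogens, H3 among them, and the varied group. The other methylene bears a group of the same kind in each molecule, so the two arms on C7 are alike as drawn, and none of the bonds of this second arm is drawn as changing.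

The bond changes are the same in both members. The new bond H3-O4 forms and H3-C3 breaks, while C3-C7 rises to a double bond and C7-O1 drops to a single bond. The varied group thus stands directly on a reacting atom, C3, which loses a bond to hydrogen and gains a bond to carbon. Each product is an uncharged vinyl hydroperoxide: C7 bears O1, O1 bears O4, and O4 bears the former H3, while C3 retains the varied group and one hydrogen.

The numbers compared are barriers at B3LYP-D3(BJ)/def2-SVP in the gas phase; either member's barrier starts from the reactant at its lowest located minimum; each structure is optimised at B3LYP-D3(BJ)/def2-SVP, and the harmonic frequencies are computed on it at the same level; two barriers that lie 1.0 kcal/mol or less apart count as too close to call; to get the zero-point-corrected energy, the harmonic vibrations' zero-point energy is added to the electronic energy. In electronic energy the barrier is 16.7 kcal/mol for the methoxycarbonyloxy member and 11.8 kcal/mol for the ethoxycarbonyl member, a gap of 4.9 kcal/mol with the ethoxycarbonyl member as the lower. For the methoxycarbonyloxy member the barrier in the zero-point-corrected energy is 13.8 kcal/mol, for the ethoxycarbonyl member it is 9.3 kcal/mol, a gap of 4.5 kcal/mol with the ethoxycarbonyl member as the lower. From electronic energy to the zero-point-corrected energy the methoxycarbonyloxy member's barrier moves by -2.9 kcal/mol and the ethoxycarbonyl member's by -2.5 kcal/mol; the gap, the ethoxycarbonyl member's barrier less the methoxycarbonyloxy member's, goes from -4.9 kcal/mol to -4.5 kcal/mol: a move of 0.4 kcal/mol. With 82 pairs of 38 reactions of this class counted, a gap moves by 0.2 kcal/mol in the median where a barrier moves by 2.7 kcal/mol (sizes alone), and by 0.4 kcal/mol or less in eight pairs of ten; among the 54 pairs with a called gap in electronic energy the order is the same in the zero-point-corrected energy for 52, the other way round for none and too close to call for 2; this pair is one of those counted. For a further pair of this class, what the gap is in electronic energy serves as the estimate in the zero-point-corrected energy, and 0.4 kcal/mol is what eight of ten keep within; a single barrier is another matter: its median move, 2.7 kcal/mol, is at least twice the gap's, 0.2 kcal/mol; these numbers are on the change of the kind of energy alone, not on how true the harmonic treatment is. The gap of this pair moves by 0.4 kcal/mol, which lies within the 0.4 kcal/mol of eight in ten; the ethoxycarbonyl member has the lower barrier in electronic energy and in the zero-point-corrected energy alike: the order holds.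

How often such an estimate holds was counted on some computed cases of the class; for further cases it may hold less often.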